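Start with the bonds to be made and broken in `CO[C:6](=[CH2:8])[N-:2][N+:1]#[C:4]c1ccc(F)cc1>>CO[C:6]1=[N:2][N:1]=[C:4](c2ccc(F)cc2)[CH2:8]1`. The one new connection is C4-C8, and no connection between atoms is lost. C6-C8 drops to a single bond, N2-C6 rises to a double bond, and C4-N1 is drawn triple on the left and double on the right.

The step drawn here, read from left to right, is a 1,5-electrocyclisation of an N-vinyl nitrile imine.

Now the groups on the reacting atoms. C6 carries the methoxy group, C4 carries the fluorophenyl ring, and C8 is a bare methylene end. N2 bears the negative formal charge and N1 the positive one. The open chain of five atoms closes to a five-membered ring in the product.

For what comes next, by bond order is meant the Wiberg bond order in the IAO basis, by charge the IAO charge, at B3LYP-D3(BJ)/def2-SVP. How far apart are the two closing carbons at the top of the climb? How much of the new bond exists there, and what has happened along the chain that links its two ends? Does charge shift on those two carbons on the way up?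

The optimised saddle point has C4-C8 measuring 2.49 Å at the transition state, and the finished ring has C4-C8 measuring 1.51 Å at the product end of the path. The new bond shows a bond order of 0.29 for C4-C8 at the transition state, and C4-C8 stands at 24% of its change in bond order. Along the chain, the same structure has a bond order of 2.00 for C4-N1, a bond order of 1.49 for C6-C8 and a bond order of 1.24 for N2-C6. Between the two nitrogens there is a bond order of 1.36 for N2-N1.

As for the charges, the calculation has a charge of 0.06 e on C4 at the reactant end of the path and a charge of 0.04 e on C4 at the transition state. The other closing carbon has a charge of -0.45 e on C8 at the reactant end of the path and a charge of -0.43 e on C8 at the transition state.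

Where does this point lie between reactant and product? This is an early transition state, and the path runs in one stage.

How high is the climb, and where does the step end? For the energies, unless the sentence names something else, read every energy as free energy (harmonic, 1 M) at ωB97M-V/def2-TZVP on geometries from B3LYP-D3(BJ)/def2-SVP in the gas phase and every barrier as measured from the reactant at its lowest located minimum. The calculation arrives at a barrier that comes to 12.5 kcal/mol in free energy (harmonic, 1 M) above the reactant at its lowest located minimum at ωB97M-V/def2-TZVP//B3LYP-D3(BJ)/def2-SVP in the gas phase. The closed ring then stands at a reaction energy of -51.9 kcal/mol in free energy (harmonic, 1 M) between the reactant and the product, each at its lowest located minimum at ωB97M-V/def2-TZVP//B3LYP-D3(BJ)/def2-SVP in the gas phase.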